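Can you walk me through how these two molecules join up into one ring?

Gladly. Let us begin with the drawing itself: `CC(C)[C:7]#[N+:4][O-:2].CCO[C:8]#[CH:3]>>CCO[c:8]1[o:2][n:4][c:7](C(C)C)[cH:3]1`. On the left stands a molecule with a chain of three atoms, C7, N4 and O2. C7 carries an isopropyl group and has a triple bond to N4. N4 bears a positive formal charge, and O2, bonded to N4, bears a negative one. Its partner has a triple bond between C3 and C8. C3 carries one hydrogen, and C8 carries the ethoxy group through that group's oxygen.

On the right stands a molecule with a five-membered ring. Read around it and you meet O2, N4, C7, C3 and C8, and then O2 again. The isopropyl group has stayed on C7, the ethoxy group on C8 and the hydrogen on C3. The formal charges of the left side are gone from the drawing. O2 ends up bonded to the carbon with the ethoxy group, and C7 ends up bonded to the carbon with the hydrogen. Two bonds form: C7-C3 and O2-C8. Each joins an end of one molecule to an end of the other.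

As drawn, from left to right, this step is a 1,3-dipolar cycloaddition of a nitrile oxide to an alkyne.

For the numbers we turn to the calculation. Throughout, unless the sentence names something else, read every energy as electronic energy at B3LYP-D3(BJ)/def2-SVP in the gas phase and every barrier as measured from the complex of the two partners. Also, charges are IAO charges and bond orders are Wiberg bond orders in the IAO basis.

Where does the transition state lie? The transition state comes at 17% of the stretch of the path in which the bonds change.

Now take the atoms that the new bonds join, C7 with C3 and O2 with C8. 17% of the way along the stretch of the path in which the bonds change, the electronic energy at B3LYP-D3(BJ)/def2-SVP in the gas phase lies 14.1 kcal/mol above the complex of the two partners; C7-C3 measures 2.15 Å (bond order 0.28), O2-C8 measures 2.73 Å (0.13).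

The height of the climb in the calculation is a barrier of 14.1 kcal/mol above the complex of the two partners, in electronic energy at B3LYP-D3(BJ)/def2-SVP in the gas phase. Right beside it stands a barrier of 18.0 kcal/mol above the complex of the two partners, in electronic energy at ωB97M-V/def2-TZVP//B3LYP-D3(BJ)/def2-SVP in the gas phase.

How far have the two forming bonds come at the transition state? At the transition state the two forming bonds stand, on average, at 17% of their change in bond order; under 40% counts as early and over 60% as late, so it is early; the per cent of the stretch measures something else, the place on the way.

Do C7-C3 and O2-C8 change together, or one after the other? Along the path C7-C3 changes before O2-C8.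

At what point of the path has each of the two bonds covered half of its change? C7-C3 reaches half of its change at 33% of the stretch of the path in which the bonds change; O2-C8 reaches half of its change at 63% of that stretch.

The path runs in one stage.

Now look again at the pair C7-C3 and O2-C8. 98% of the way along the stretch of the path in which the bonds change, the electronic energy at B3LYP-D3(BJ)/def2-SVP in the gas phase lies 74.5 kcal/mol below the complex of the two partners; C7-C3 measures 1.45 Å (bond order 1.19), O2-C8 measures 1.47 Å (1.02).

The path goes on beyond the point at 98% of that stretch: the energy there is still 8.8 kcal/mol above the minimum at the product end of the path.

For the step as a whole, the calculation gives a -83.3 kcal/mol reaction energy between the minima at the two ends of the path, in electronic energy at B3LYP-D3(BJ)/def2-SVP in the gas phase.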